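`C[N+:9]([B-:5](F)(F)[CH2:6][C:8](c1cccc(C#N)c1)=[CH2:4])=[CH2:7]>>C[N:9]([B:5](F)F)[CH2:7][CH2:4][C:8](c1cccc(C#N)c1)=[CH2:6]`

`C[N+:9]([B-:5](F)(F)[CH2:6][C:8](c1ccc(Br)cc1)=[CH2:4])=[CH2:7]>>C[N:9]([B:5](F)F)[CH2:7][CH2:4][C:8](c1ccc(Br)cc1)=[CH2:6]`

The two reactions drawn here belong to one class: read from left to right, each is a transfer of the allyl group from boron to the imine carbon within the adduct of an allylborane with an imine, over a ring of six, giving an aminoborane.

Both reactions share one skeleton. In the reactant of the 3-cyanophenyl member and in that of the 4-bromophenyl member, N9 carries a methyl group, a double bond to the methylene carbon C7 and a single bond to B5; N9 bears the formal positive charge and B5 the formal negative charge. B5 also holds two fluorine atoms and the methylene carbon C6, which is attached to C8. C8 is double-bonded to the terminal methylene carbon C4 and carries an aryl ring. The chain C7, N9, B5, C6, C8, C4 has C7 and C4 as its two ends, and the reaction joins them: C4-C7 forms and C6-B5 breaks. In the same step N9-C7 drops to a single bond, C4-C8 drops to a single bond and C8-C6 rises to a double bond. The one group that differs is the aryl ring on C8. C8 stands next to C4 and next to C6, the carbon atoms of the bonds that form and break. The 3-cyanophenyl member has a cyano group at the meta position of that ring, and the 4-bromophenyl member has a bromine atom at the para position; each of these substituents sits out on the ring, away from the reacting atoms. Each product is a neutral aminoborane: N9 holds the methyl group, the difluoroboron unit and C7, C7 is linked to C4, and C4 is attached to C8, which carries the aryl ring and a double bond to the new terminal methylene carbon C6.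

One set of geometries, from B3LYP-D3(BJ)/def2-SVP, serves both levels; the barriers are given in electronic energy, in the gas phase; a barrier means, for both members, the height above the reactant at its lowest located minimum; no lower barrier is named where the two lie within 1.0 kcal/mol. For the 3-cyanophenyl member the barrier at B3LYP/def2-SVP is 4.4 kcal/mol, for the 4-bromophenyl member it is 4.9 kcal/mol, a gap of 0.5 kcal/mol: too close to call. At B3LYP-D3(BJ)/def2-SVP, the 3-cyanophenyl member has a barrier of 4.7 kcal/mol and the 4-bromophenyl member one of 3.6 kcal/mol; the gap is 1.1 kcal/mol, and the lower barrier is the 4-bromophenyl member's. The 3-cyanophenyl member's barrier moves by +0.3 kcal/mol from B3LYP/def2-SVP to B3LYP-D3(BJ)/def2-SVP, the 4-bromophenyl member's by -1.3 kcal/mol; the gap between the two, counted as the 4-bromophenyl member's barrier less the 3-cyanophenyl member's, changes from +0.5 kcal/mol to -1.1 kcal/mol, by 1.6 kcal/mol. For the 182 pairs counted in this class, which 134 reactions make up, the sizes of the moves have these medians: 1.4 kcal/mol for a barrier, 0.4 kcal/mol for a gap; for eight of ten gaps the move is 1.5 kcal/mol or less; the order that is called at B3LYP/def2-SVP, in 113 pairs, stands at B3LYP-D3(BJ)/def2-SVP in 99, is turned round in none and is too close to call in 14; the class's count takes in this pair too. When a further pair of the class is taken up, carry the gap over from B3LYP/def2-SVP to B3LYP-D3(BJ)/def2-SVP unchanged and allow 1.5 kcal/mol, which covers eight cases of ten; a single barrier is another matter: its median move, 1.4 kcal/mol, is at least twice the gap's, 0.4 kcal/mol; none of these numbers says how accurate either level is. Here the gap moves by 1.6 kcal/mol, which is beyond the allowance of 1.5 kcal/mol; at B3LYP/def2-SVP the two are too close to call; at B3LYP-D3(BJ)/def2-SVP the 4-bromophenyl member has the lower barrier.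

How often such an estimate holds was counted on some computed cases of the class; for further cases it may hold less often.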